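`N#C[C@@H:1]1[C:6](=O)[CH:5]=[C:7]1c1ccccc1`

Start with the four-membered ring, and leave every energy aside for a moment. What sits on it? C1 carries the cyano group and one hydrogen. Its neighbour C6 is the carbonyl carbon. C5 carries one hydrogen and shares the ring's double bond with C7. C7 carries the phenyl group and is bonded to C1, which completes the ring. Here is the step as drawn: `N#C[C@@H:1]1[C:6](=O)[CH:5]=[C:7]1c1ccccc1>>N#C/[CH:1]=[C:7](\c1ccccc1)[CH:5]=[C:6]=O`.

Which bonds change? C6-C1 breaks, and that is the one bond lost. C6-C5 rises to a double bond, C7-C1 rises to a double bond, and C5-C7 drops to a single bond. The oxygen stays on C6, the phenyl group stays on C7, and the cyano group stays on C1. As drawn, from left to right, this step is an electrocyclic ring opening of a cyclobutenone to a vinylketene.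

The saddle point and the minima on both sides were optimised at B3LYP-D3(BJ)/def2-SVP in gas phase. Every other level you meet here is a single point on those geometries. Unless something else is named, an energy here is an electronic energy at B3LYP-D3(BJ)/def2-SVP in the gas phase and a barrier is counted from the minimum at the reactant end of the path. So what do you want to ask? How far does the barrier shift when you leave the geometry's own level, and how high is it at each level? What energy separates the two ends of the path?

Begin with the shifts, one level after another. From B3LYP-D3(BJ)/def2-SVP to M06-2X/def2-TZVP//B3LYP-D3(BJ)/def2-SVP the barrier, counted from the minimum at the reactant end of the path, rises by 2.9 kcal/mol; both barriers are in electronic energy in the gas phase. What about the next level? From B3LYP-D3(BJ)/def2-SVP to PBE0-D3(BJ)/def2-TZVP//B3LYP-D3(BJ)/def2-SVP the barrier, counted from the minimum at the reactant end of the path, rises by 1.6 kcal/mol; both barriers are in electronic energy in the gas phase. Three levels remain, and they share one name and differ in basis set. Take the first of the three. From B3LYP-D3(BJ)/def2-SVP to ωB97X-D/6-311+G(d,p)//B3LYP-D3(BJ)/def2-SVP the barrier, counted from the minimum at the reactant end of the path, rises by 4.5 kcal/mol; both barriers are in electronic energy in the gas phase. And the second? From B3LYP-D3(BJ)/def2-SVP to ωB97X-D/def2-SVP//B3LYP-D3(BJ)/def2-SVP the barrier, counted from the minimum at the reactant end of the path, rises by 5.6 kcal/mol; both barriers are in electronic energy in the gas phase. And the third? From B3LYP-D3(BJ)/def2-SVP to ωB97X-D/def2-TZVP//B3LYP-D3(BJ)/def2-SVP the barrier, counted from the minimum at the reactant end of the path, rises by 4.2 kcal/mol; both barriers are in electronic energy in the gas phase.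

Now you can turn to the barriers themselves, in the same order. With the saddle point and the minima on both sides kept as optimised at B3LYP-D3(BJ)/def2-SVP, the barrier in electronic energy above the minimum at the reactant end of the path in the gas phase comes to 17.8 kcal/mol at B3LYP-D3(BJ)/def2-SVP, 20.7 kcal/mol at M06-2X/def2-TZVP, 19.4 kcal/mol at PBE0-D3(BJ)/def2-TZVP, 22.3 kcal/mol at ωB97X-D/6-311+G(d,p), 23.4 kcal/mol at ωB97X-D/def2-SVP and 22.0 kcal/mol at ωB97X-D/def2-TZVP.

What about the two ends of the path? The calculation starts with a -3.4 kcal/mol reaction energy between the minima at the two ends of the path, in electronic energy at B3LYP-D3(BJ)/def2-SVP in the gas phase. Beside it stands a -3.7 kcal/mol reaction energy between the minima at the two ends of the path, in electronic energy at M06-2X/def2-TZVP//B3LYP-D3(BJ)/def2-SVP in the gas phase. Then you have a -0.6 kcal/mol reaction energy between the minima at the two ends of the path, in electronic energy at PBE0-D3(BJ)/def2-TZVP//B3LYP-D3(BJ)/def2-SVP in the gas phase. The three levels that share a name open with a -0.4 kcal/mol reaction energy between the minima at the two ends of the path, in electronic energy at ωB97X-D/6-311+G(d,p)//B3LYP-D3(BJ)/def2-SVP in the gas phase. Next comes a 1.0 kcal/mol reaction energy between the minima at the two ends of the path, in electronic energy at ωB97X-D/def2-SVP//B3LYP-D3(BJ)/def2-SVP in the gas phase. The final entry is a -1.0 kcal/mol reaction energy between the minima at the two ends of the path, in electronic energy at ωB97X-D/def2-TZVP//B3LYP-D3(BJ)/def2-SVP in the gas phase.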